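`CC(C)(C)[C:9]1=[C:4](C(F)(F)F)[O:8][C:7](=[O:5])[C:10]1=[O:6]>>CC(C)(C)[C:9]([C:4](C(F)(F)F)=[O:8])=[C:10]=[O:6].[C-:7]#[O+:5]`

`CC[C:9]1=[C:4](C(F)(F)F)[O:8][C:7](=[O:5])[C:10]1=[O:6]>>CC[C:9]([C:4](C(F)(F)F)=[O:8])=[C:10]=[O:6].[C-:7]#[O+:5]`

The two reactions shown share their class: either one, taken from left to right as drawn, is a loss of carbon monoxide from a furan-2,3-dione to an alpha-oxoketene.

The tert-butyl member and the ethyl member differ in one group, the one on C9: a tert-butyl group in the tert-butyl member, an ethyl group in the ethyl member. The left-hand side of each reaction is a single molecule built on a five-membered ring. In that ring C9 is double-bonded to C4, which carries the trifluoromethyl group; O8 links C4 to the carbonyl carbon C7, and the carbonyl carbon C10 links C7 to C9. O5 is the carbonyl oxygen on C7, O6 the one on C10. The right-hand side is two molecules: carbon monoxide, made up of C7 and O5, and an open-chain alpha-oxoketene holding all the other atoms. The same bonds change in both members. O8-C7 and C7-C10 are gone on the right-hand side, and the ring is gone with them. O8-C4 rises to a double bond, C10-C9 rises to a double bond, C7-O5 rises to a triple bond, and C9-C4 drops to a single bond. The changed group stands on C9 on each side, an atom whose bonds change through C10-C9 and C9-C4. C10, one end of C7-C10, is next to C9, while O8 and C7 stand further off, two bonds from C9. On the right-hand side the group belongs to the alpha-oxoketene.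

The same structures, those optimised in the gas phase, are used in both media; one definition serves both members: right-hand side less left-hand side, taken between the separate, relaxed molecules of the two sides; what is compared throughout is the electronic reaction energy at B3LYP-D3(BJ)/def2-SVP; lower means further towards the negative; at 1.0 kcal/mol or less apart, two reaction energies are too close to call. For the reaction energy in the gas phase the calculation returns 15.4 kcal/mol for the tert-butyl member and 18.4 kcal/mol for the ethyl member, so that the tert-butyl member lies 3.0 kcal/mol lower. The tert-butyl member's reaction energy in a conductor-like polarizable continuum model of toluene amounts to 16.1 kcal/mol, the ethyl member's to 18.9 kcal/mol; the tert-butyl member's reaction energy is the lower of the two, by 2.8 kcal/mol. The difference, the ethyl member's reaction energy less the tert-butyl member's, is what a formal exchange would cost or give: the ethyl member's reaction forwards together with the tert-butyl member's backwards. The step from the gas phase to the conductor-like model of toluene changes the reaction energy of the tert-butyl member by +0.7 kcal/mol and that of the ethyl member by +0.5 kcal/mol; the difference between the two changes by 0.2 kcal/mol, from +3.0 kcal/mol to +2.8 kcal/mol. The count for this class covers 341 pairs built from 235 reactions: one reaction energy shifts by 0.9 kcal/mol and a pair's difference by 0.2 kcal/mol (median sizes); in eight pairs out of ten the difference changes by 0.5 kcal/mol at most; for the 196 pairs that can be ranked in the gas phase, the ranking in the conductor-like model of toluene is the same in 190, reversed in none and too close to call in 6; this pair was itself counted. On a further pair from this class, take the difference as it stands in the gas phase and use that value in the conductor-like model of toluene: eight pairs out of ten stay within 0.5 kcal/mol; the lower member stays the lower in 190 of 196 pairs that can be ranked; the 0.2 kcal/mol of a difference compares with 0.9 kcal/mol for a reaction energy on its own: at least double; what is measured is the change of medium, not the error of the continuum model. The rule, applied to this pair, misses by 0.2 kcal/mol, within the 0.5 kcal/mol allowed; the tert-butyl member stays the lower member, in the gas phase and in the conductor-like model of toluene.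

How often such an estimate holds was counted on some computed cases of the class; for further cases it may hold less often.

The gas-phase reaction energies are better taken from ωB97M-V/def2-TZVP, which on the same geometries gives +7.4 kcal/mol for the tert-butyl member and +11.7 kcal/mol for the ethyl member.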